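In `[CH3:4][OH:3].CCC/[N:2]=[CH:6]/c1ccccc1>>[CH2:4]=[O:3].CCC[NH:2][CH2:6]c1ccccc1`, the bonds to be made are H4-C6 and H3-N2, and the bonds to be broken are H4-C4 and O3-H3. The step drawn here, read from left to right, is an uncatalysed transfer of two hydrogens from an alcohol to an imine. The alcohol `[CH3:4][OH:3]` supplies both hydrogens: H4 leaves its carbon, C4, and H3 leaves its oxygen, O3. The imine `CCC/[N:2]=[CH:6]/c1ccccc1` receives them: H4 arrives at C6, the carbon bearing the phenyl ring, and H3 arrives at N2, the nitrogen bearing the propyl chain. Each hydrogen changes partner, H4 from carbon to carbon and H3 from oxygen to nitrogen. C4-O3 rises to a double bond in `C=O`, and C6-N2 drops to a single bond in the product `CCCNCc1ccccc1`. The propyl chain and the phenyl ring are drawn alike on both sides of the arrow.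

The saddle point of this step can be quoted as several different numbers. How high does it stand above the separated molecules? How far does that height move when the method changes on fixed structures, and when a continuum solvent is added? Where does the step end in energy?

A height needs a convention: unless something else is named, an energy here is an electronic energy at ωB97M-V/def2-TZVP on geometries from B3LYP-D3(BJ)/def2-SVP in the gas phase, and a barrier is counted from the separated molecules. For this step the calculation finds a 30.8 kcal/mol barrier in electronic energy above the separated molecules at ωB97M-V/def2-TZVP//B3LYP-D3(BJ)/def2-SVP in the gas phase. Other methods can be applied to the very same structures. Keeping the structures of the saddle point and of the minima on both sides as B3LYP-D3(BJ)/def2-SVP gave them, the barrier in electronic energy above the separated molecules in the gas phase is 20.5 kcal/mol at B3LYP-D3(BJ)/def2-SVP, 29.3 kcal/mol at B3LYP/6-31G(d), 22.8 kcal/mol at B3LYP-D3(BJ)/6-31G(d), 23.8 kcal/mol at PBE0-D3(BJ)/def2-TZVP and 30.8 kcal/mol at ωB97M-V/def2-TZVP. Each of these heights can also be set against the one from the method that produced the structures. In electronic energy in the gas phase, the change from B3LYP-D3(BJ)/def2-SVP to B3LYP/6-31G(d)//B3LYP-D3(BJ)/def2-SVP raises the barrier, counted from the separated molecules, by 8.8 kcal/mol. Next, in electronic energy in the gas phase, the change from B3LYP-D3(BJ)/def2-SVP to B3LYP-D3(BJ)/6-31G(d)//B3LYP-D3(BJ)/def2-SVP raises the barrier, counted from the separated molecules, by 2.3 kcal/mol. In the same way, in electronic energy in the gas phase, the change from B3LYP-D3(BJ)/def2-SVP to PBE0-D3(BJ)/def2-TZVP//B3LYP-D3(BJ)/def2-SVP raises the barrier, counted from the separated molecules, by 3.4 kcal/mol.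

Two continuum models of each of two solvents close the comparison. Going from the gas phase to a conductor-like polarizable continuum model of acetonitrile at B3LYP-D3(BJ)/def2-SVP, in electronic energy, moves the barrier, counted from the separated molecules, by 1.0 kcal/mol, which counts as about the same, and going from the gas phase to the SMD (solvation model based on density) continuum model of acetonitrile at B3LYP-D3(BJ)/def2-SVP, in electronic energy, moves the barrier, counted from the separated molecules, by 0.7 kcal/mol, which counts as about the same. For the other solvent, going from the gas phase to a conductor-like polarizable continuum model of toluene at B3LYP-D3(BJ)/def2-SVP, in electronic energy, moves the barrier, counted from the separated molecules, by 0.6 kcal/mol, which counts as about the same, and going from the gas phase to the SMD (solvation model based on density) continuum model of toluene at B3LYP-D3(BJ)/def2-SVP, in electronic energy, moves the barrier, counted from the separated molecules, by 0.5 kcal/mol, which counts as about the same.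

The remaining question is where the step leads. The step shows a 9.7 kcal/mol reaction energy in electronic energy between the minima at the two ends of the path at B3LYP-D3(BJ)/def2-SVP in the gas phase. It also shows a 6.3 kcal/mol reaction energy in electronic energy between the minima at the two ends of the path at ωB97M-V/def2-TZVP//B3LYP-D3(BJ)/def2-SVP in the gas phase.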